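`[H]/N=C\[C:8](=C)[C:3](=[CH2:7])[NH2:5]`

Two bonds define this step by their labels: C8-C7 forms and C3-C8 breaks. In the reactant `[H]/N=C\[C:8](=C)[C:3](=[CH2:7])[NH2:5]` the carbon C8, which also carries a methylene group and the imine arm, is bonded to C3, and C3 bears both the methylene end C7 and the amino nitrogen N5. In the product `[H]/N=C\[C:8](=C)[CH2:7][C-:3]=[NH2+:5]` the same C8 is bonded to C7, now a saturated methylene link, while C3 is left with two neighbours only, C7 and N5, and is drawn with a negative formal charge next to a positively charged N5. The substituent at C8 thus migrates from one carbon of the former enamine unit to the adjacent one. As drawn, C3-C7 drops to a single bond and C3-N5 rises to a double bond. At the saddle point C8, C3 and C7 make up a three-membered ring of reacting atoms, and the changing bond to N5 lies outside that ring.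

What the structures leave open is quantitative. How high is the barrier for such a shift, and how far from the reactant does the charge-separated product lie? And how far does either number depend on the level chosen for the energy, given that the saddle point and both minima were optimised only once? A convention is needed before any value is quoted: what follows is electronic energy at B3LYP-D3(BJ)/def2-SVP in the gas phase wherever nothing else is named, with each barrier counted from the minimum at the reactant end of the path.

For the climb to the saddle point the calculation gives a barrier of 64.9 kcal/mol in electronic energy above the minimum at the reactant end of the path at B3LYP-D3(BJ)/def2-SVP in the gas phase. The product end of the path is reached with a 37.5 kcal/mol reaction energy in electronic energy between the minima at the two ends of the path at B3LYP-D3(BJ)/def2-SVP in the gas phase.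

The next level in the series yields a barrier of 64.4 kcal/mol in electronic energy above the minimum at the reactant end of the path at B3LYP/def2-SVP//B3LYP-D3(BJ)/def2-SVP in the gas phase. In terms of the difference, set against B3LYP-D3(BJ)/def2-SVP, B3LYP/def2-SVP//B3LYP-D3(BJ)/def2-SVP moves the barrier, counted from the minimum at the reactant end of the path, by 0.5 kcal/mol, which counts as about the same, both in electronic energy in the gas phase. The step as a whole comes out here with a 36.5 kcal/mol reaction energy in electronic energy between the minima at the two ends of the path at B3LYP/def2-SVP//B3LYP-D3(BJ)/def2-SVP in the gas phase.

The remaining level returns a barrier of 65.3 kcal/mol in electronic energy above the minimum at the reactant end of the path at M06-2X/def2-TZVP//B3LYP-D3(BJ)/def2-SVP in the gas phase, and for the two ends of the path it has a 36.8 kcal/mol reaction energy in electronic energy between the minima at the two ends of the path at M06-2X/def2-TZVP//B3LYP-D3(BJ)/def2-SVP in the gas phase. For this one saddle point, set against B3LYP-D3(BJ)/def2-SVP, M06-2X/def2-TZVP//B3LYP-D3(BJ)/def2-SVP moves the barrier, counted from the minimum at the reactant end of the path, by 0.4 kcal/mol, which counts as about the same, both in electronic energy in the gas phase.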